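`O=S(c1ccc(cc1)OCc1c2ccccc2nc(c1)C)(N(C)C1([CH2:1][N:5]([C:3](=[O:6])[CH3:2])[CH2:4]1)CC(NO)=O)=O`

The acetyl group on the ring nitrogen N5 is what moves, and you asked how much it costs to turn it about C3-N5.

`O=S(c1ccc(cc1)OCc1c2ccccc2nc(c1)C)(N(C)C1([CH2:1][N:5]([C:3](=[O:6])[CH3:2])[CH2:4]1)CC(NO)=O)=O`

C3 carries the methyl group C2 and the oxygen O6, while N5 sits in a four-membered ring between the methylene groups C1 and C4. The far ring carbon holds the sulfonamide nitrogen and the hydroxamic acid arm. What happens here is a turn around the bond from carbon to nitrogen of a tertiary amide. At the outset C4 stands on the side of O6, and at the finish C1 does. C4 and C1 are alike in the drawing, so any gap between the ends comes from the shape of the rest.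

A forecaster was given the kind of step, the drawing and a short note on the start, and no number. The forecaster reasoned that C1 and C4 differed only remotely, through the rest of the ring, and that the path should therefore be almost symmetric between ends of almost equal energy. The sulfonamide and the hydroxamic acid arm seemed too far from the acetyl group to press on it at the saddle. The barrier, the forecaster judged, came from losing overlap between the nitrogen lone pair and the carbonyl, and ring strain had already made that overlap weaker than in an open-chain or five-membered analogue. The small ring also pulled C1 and C4 back, leaving little ground-state crowding to relieve, and the gas phase, with no polar medium to stabilise the more polar form, took the barrier down further. The pull of the sulfonamide on the nitrogen and a possible weak contact between the arm and O6 were both set aside as minor. At the saddle, the forecaster pictured N5 going pyramidal while C3-N5 lost its partial double-bond character and stretched.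

The origin of structures and energies is the neural network potential OrbMol v2. Here is what came out for the swing. Numbers mean gas-phase electronic energy, measured from the starting form. The calculation shows a saddle point 15.9 kcal/mol above the start. The path began from one initial conformer. For the barrier the forecast came to 14.5 kcal/mol, 1.4 kcal/mol too low. OrbMol v2 stands in for ωB97M-V/def2-TZVPD. The end lies at 0.1 kcal/mol against the start, which counts as level.

Now look at the axis. C3-N5 goes from 1.36 Å at the outset to 1.44 Å at the top and to 1.37 Å at the finish. For the axis at the transition state the forecast stood at 1.43 Å, 0.01 Å too short. The total of the bond angles around N5 reads about 320° at the top, against 344° at the outset and 345° at the finish. At the top both groups on N5 lean toward O6, one on each face of the carbonyl plane. The torsions track the swing. The torsion O6-C3-N5-C4 passes from about -25° at the outset to 53° at the top and to about -150° at the finish. The torsion O6-C3-N5-C1 runs from about -150° through -49° at the top to about -20°. C3-O6 passes from 1.22 Å through 1.21 Å at the top to 1.21 Å. One limit remains on this path. Just one of the two ways over the top was calculated.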